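Student: In this step a methyl group changes carbons, so how far does its barrier depend on the kind of calculation, and what do I allow for on the next step of its class?

Tutor: Start with the groups on the reacting atoms, as the drawing has them: `N[CH-:4]/[NH+:7]=[CH:6]/[CH2:2][CH3:9]>>N[CH:4]([NH:7][CH:6]=[CH2:2])[CH3:9]`. The class of this step gathers steps that start from one molecule, drawn from a public data set and recomputed alike, in each of which, as here, a carbon-carbon bond forms, a carbon-carbon bond breaks, a carbon-carbon single bond becomes a double bond and a carbon-nitrogen double bond becomes a single bond. For the class it counts which bonds change and which of them share an atom, nothing else in the molecule; no member has more than 9 non-hydrogen atoms.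

The reactant is an unbranched chain of six non-hydrogen atoms carrying two formal charges. C4 bears an amino group, one hydrogen and the negative charge, and it is bonded to N7. N7 bears one hydrogen and the positive charge, and it is doubly bonded to C6. C6 bears one hydrogen and is joined to the methylene carbon C2, and C2 carries the methyl carbon C9. C2 and C4 are linked through C6 and N7, and C9 is the atom that changes partner: C4-C9 forms and C9-C2 breaks. C6-C2 rises to a double bond. The product is a neutral molecule with a vinyl group on N7, ending in a methylene at C2; N7 keeps its one hydrogen, and C4 now bears the amino group, one hydrogen, N7 and the new methyl group.

Geometries from B3LYP-D3(BJ)/def2-SVP; on them electronic energies in the gas phase, barriers from the minimum at the reactant end of the path. From B3LYP-D3(BJ)/def2-SVP to ωB97M-V/def2-TZVP this step's barrier goes from 53.7 kcal/mol to 52.8 kcal/mol: by -0.9 kcal/mol. In its class, 38 steps computed alike, the same change comes to +0.7 kcal/mol in the median and to between -3.6 kcal/mol and +3.0 kcal/mol in eight of ten: this step lies inside that span. The class's median move, +0.7 kcal/mol, is smaller than the allowance, so it is the allowance that counts; take the barrier at B3LYP-D3(BJ)/def2-SVP of a next step computed alike and add the median of its class; the barrier at ωB97M-V/def2-TZVP should lie within 4.3 kcal/mol of that: eight of ten or more of the counted steps lay inside. If nothing is added, this step's barrier at B3LYP-D3(BJ)/def2-SVP is 0.9 kcal/mol off the one at ωB97M-V/def2-TZVP; the class's median added gives a sum of 54.4 kcal/mol, 1.6 kcal/mol away: within the allowance; here the barrier at B3LYP-D3(BJ)/def2-SVP taken as it is lies nearer than the sum. This step belongs to the 38 steps counted.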